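Here is my step: `c1cccc(c1)-c1nnc([nH]1)-c1c(OC[CH:6]=[CH2:8])[c:3]cc(c1)Cl>>[C@@H:6]1([CH2:8])COc2[c:3]1cc(cc2-c1[nH]c(-c2ccccc2)nn1)Cl`.

C6-C3 has to form. C8-C6 turns into a single bond. I take those two bonds as my whole working brief and move on. The drawing shows a five-membered ring closure by an aryl radical onto an allyl group.

Now the neighbours. C3 is a bare ring carbon, and it sits next to the ring carbon that carries the oxygen. The reactant is drawn with its unpaired electron on C3. C6 is the inner carbon of the allyl group. It bears C8, the terminal methylene, and also the methylene group bound to oxygen. So the tether from C3 to C6 runs through that ring carbon, the oxygen and that methylene group. The product is drawn with its unpaired electron on C8. Elsewhere on the benzene ring stand the chlorine and the triazole with its phenyl group. Neither is bonded to C3 or C6, and I leave them there.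

Two questions now. How far apart are C6 and C3 at the transition state? Has the C8-C6 bond changed much there, or hardly at all?

I lay the three pictures side by side. For the reactant I have C8-C6 of length 1.32 Å at the reactant end of the path. Next I set down C6-C3 at 2.32 Å at the saddle point and C8-C6 at 1.34 Å at the saddle. Then come C6-C3 at 1.52 Å in the path's last minimum and C8-C6 at 1.48 Å at the path's product end.

Now energies: barriers start from the starting minimum, in gas-phase free energy (low modes treated after Grimme, 298 K, 1 atm). The source of energies and geometries is OrbMol v2, which is a neural network potential.

How high is the climb? The calculation returns a barrier that comes to 2.4 kcal/mol. The barrier comes from one starting conformer.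

And where does the step finish in energy? I write down a -34.5 kcal/mol reaction energy between the path's two minima. The potential stands in for ωB97M-V with def2-TZVPD.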